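`Br/[CH:2]=[CH:9]/[CH:4]=[CH2:5].O=C1N(C2CC2)C(=O)[CH:1]=[CH:6]1`

Two new bonds have to be made here, C5-C6 and C2-C1. Nothing breaks outright, but C6-C1, C5-C4 and C9-C2 each drop to a single bond, while C4-C9 rises to a double bond. You start from the diene `[CH2:5]=[CH:4]/[CH:9]=[CH:2]/Br`, which carries the bromine on C2, and from the partner `O=C1[CH:6]=[CH:1]C(=O)N1C1CC1`, whose ring double bond joins C1 and C6. You end at `O=C1[C@H:1]2[C@H:6]([CH2:5][CH:4]=[CH:9][C@@H:2]2Br)C(=O)N1C1CC1`, where C1, C2, C9, C4, C5 and C6 make up a new six-membered ring. The transition state is exo, and its six reacting atoms form that ring.

So how high is the barrier of this step? And when somebody asks you for the barrier, which number do you give? One saddle point can carry several correct answers, so let us walk through them. We need a convention before any number: energies are given in electronic energy at ωB97M-V/def2-TZVP//B3LYP-D3(BJ)/def2-SVP in the gas phase, unless something else is named, and a barrier is counted from the separated molecules. For this step the calculation gives a barrier in electronic energy above the separated molecules at ωB97M-V/def2-TZVP//B3LYP-D3(BJ)/def2-SVP in the gas phase that comes to 16.0 kcal/mol.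

Now keep the saddle point and change the kind of energy. What happens with the zero-point energy? You get a barrier in electronic energy with zero-point energy above the separated molecules at ωB97M-V/def2-TZVP//B3LYP-D3(BJ)/def2-SVP in the gas phase that comes to 17.6 kcal/mol. What about the enthalpy? The enthalpy of activation is the difference in heat content, at constant pressure, between the saddle point and the separated molecules. Here you find a barrier in enthalpy above the separated molecules at ωB97M-V/def2-TZVP//B3LYP-D3(BJ)/def2-SVP in the gas phase that comes to 16.9 kcal/mol. And the free energy? The harmonic treatment yields a barrier in free energy (harmonic, 1 atm) above the separated molecules at ωB97M-V/def2-TZVP//B3LYP-D3(BJ)/def2-SVP in the gas phase that comes to 31.0 kcal/mol. Treat the low modes differently and you have a barrier in free energy (low modes after Grimme, 1 atm) above the separated molecules at ωB97M-V/def2-TZVP//B3LYP-D3(BJ)/def2-SVP in the gas phase that comes to 31.9 kcal/mol. Now change the standard state as well. The harmonic route then gives a barrier in free energy (harmonic, 1 M) above the separated molecules at ωB97M-V/def2-TZVP//B3LYP-D3(BJ)/def2-SVP in the gas phase that comes to 29.1 kcal/mol. The route with the low modes gives a barrier in free energy (low modes after Grimme, 1 M) above the separated molecules at ωB97M-V/def2-TZVP//B3LYP-D3(BJ)/def2-SVP in the gas phase that comes to 30.0 kcal/mol.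

Next, keep the geometries and vary the level. What becomes of the bare electronic barrier? On the geometries optimised at B3LYP-D3(BJ)/def2-SVP, the saddle point's and those of the minima on both sides, the barrier in electronic energy above the separated molecules in the gas phase comes to 8.9 kcal/mol at B3LYP-D3(BJ)/def2-SVP, 12.8 kcal/mol at B3LYP-D3(BJ)/def2-TZVP, 15.4 kcal/mol at M06-2X/def2-TZVP, 13.7 kcal/mol at ωB97X-D/def2-SVP and 16.0 kcal/mol at ωB97M-V/def2-TZVP. Now set each one beside the level of the geometries themselves. Set against B3LYP-D3(BJ)/def2-SVP, B3LYP-D3(BJ)/def2-TZVP//B3LYP-D3(BJ)/def2-SVP raises the barrier, counted from the separated molecules, by 3.9 kcal/mol, both in electronic energy in the gas phase. Then take the other functional on the small basis: set against B3LYP-D3(BJ)/def2-SVP, ωB97X-D/def2-SVP//B3LYP-D3(BJ)/def2-SVP raises the barrier, counted from the separated molecules, by 4.8 kcal/mol, both in electronic energy in the gas phase. And the remaining one? Set against B3LYP-D3(BJ)/def2-SVP, M06-2X/def2-TZVP//B3LYP-D3(BJ)/def2-SVP raises the barrier, counted from the separated molecules, by 6.6 kcal/mol, both in electronic energy in the gas phase.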